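The forecaster had the drawn structures, the list of changing bonds, the level and the medium. It had no number of the calculation, neither an energy nor a length.

The step as drawn is `C[S:6][O:8][C@@H:7](c1cccc(F)c1)[C:2]#[CH:5]>>C[S@@:6]([CH:5]=[C:2]=[CH:7]c1cccc(F)c1)=[O:8]`. In the reactant, S6 carries a methyl group and is joined to O8. O8 is joined to C7, and C7 bears a hydrogen, the meta-fluorophenyl ring and the alkyne C2-C5. In the product, S6 holds the methyl group, O8 and C5, and the chain C5, C2, C7 is an allene. C5-S6 forms and C7-O8 breaks. C2-C7 and O8-S6 each rise to a double bond, and C5-C2 goes from triple to double. The reacting atoms form a ring of five atoms at the transition state.

How high should the climb be? The forecaster pictured the sulfur swinging over to C5 while O8 let go of C7. It reasoned that C7 would take on partial cationic character as the carbon-oxygen bond loosened. It expected the aryl ring to spread that charge and lower the barrier. The meta fluorine should blunt that help only slightly. The forecaster thought the step should run readily, and it judged the barrier accordingly.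

Which way should the transition state lean? The forecaster argued that the step should be strongly exothermic because a sulfoxide would be bound much more strongly than a sulfenate. It concluded that the transition state should be early and should resemble the reactant.

How long should the two changing bonds be at that point? Sulfur was thought to be soft and nucleophilic in its approach to C5. The forecaster reasoned that long polarizable sulfur bonds would let the ring close with the new bond still stretched. It expected the carbon-oxygen bond to be only moderately stretched.

Now to the calculation, and to the climb. Energies are given in electronic energy with zero-point energy at PBE0-D3(BJ)/def2-SVP//B3LYP-D3(BJ)/def2-SVP in the gas phase, unless something else is named, and a barrier is counted from the minimum at the reactant end of the path. The climb comes out as a barrier of 19.2 kcal/mol in electronic energy with zero-point energy above the minimum at the reactant end of the path at PBE0-D3(BJ)/def2-SVP//B3LYP-D3(BJ)/def2-SVP in the gas phase. The blind forecast of 16.0 kcal/mol for the barrier in electronic energy with zero-point energy above the minimum at the reactant end of the path at PBE0-D3(BJ)/def2-SVP//B3LYP-D3(BJ)/def2-SVP in the gas phase was 3.2 kcal/mol too low. For the whole step, the calculation has a reaction energy in electronic energy with zero-point energy between the minima at the two ends of the path at PBE0-D3(BJ)/def2-SVP//B3LYP-D3(BJ)/def2-SVP in the gas phase that comes to -0.1 kcal/mol. At this level, the step is less exothermic than the forecaster expected.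

What do the lengths look like? The forming bond ends the path as C5-S6 at 1.85 Å at the product end of the path. The optimised saddle point has C5-S6 at 2.57 Å at the transition state. The forecast of 2.45 Å for C5-S6 was 0.12 Å too short, which counts as a hit.

The breaking bond opens the path as C7-O8 at 1.43 Å at the reactant end of the path. The saddle point has C7-O8 at 1.95 Å at the transition state. The forecast of 1.95 Å for C7-O8 was exactly right, which counts as a hit.

How far have the electrons moved at the saddle point? By bond order is meant the Wiberg bond order in the IAO basis, by charge the IAO charge, at B3LYP-D3(BJ)/def2-SVP. Around the sulfur-oxygen link, the path opens with S6 with a charge of 0.33 e at the reactant end of the path and O8 with a charge of -0.50 e. Next comes S6 with a charge of 0.62 e at the transition state, beside O8 with a charge of -0.65 e.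

How far have the bonds come? The bond that forms and the bond that breaks carry a C5-S6 bond order of 0.24 and a C7-O8 bond order of 0.43. The remaining three bonds then show a C2-C7 bond order of 1.31, an O8-S6 bond order of 1.14 and a C5-C2 bond order of 2.53. C5-S6 has made 30% of its change in bond order, and C7-O8 has made 55% of its change in bond order. C7-O8 is further along than C5-S6 at the transition state, with a synchronicity of 0.71 at the transition state. Along the path the bonds change in one stage. On average the two forming and breaking bonds stand at 43% of their change in bond order at the transition state.

On the look of the saddle point: the blind forecast that the transition state would be early does not hold: the saddle point is central.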